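`C=C[N:4]=[N+:3]=[N-:5].FC[C:9]#[CH:1]`

Look first at what sits on the reacting atoms. N4 carries a vinyl group, C9 carries a fluoromethyl group, and C1 carries a hydrogen. Here is the step as drawn: `C=C[N:4]=[N+:3]=[N-:5].FC[C:9]#[CH:1]>>C=C[n:4]1[n:3][n:5][c:9](CF)[cH:1]1`. As drawn, from left to right, this step is a 1,3-dipolar cycloaddition of an azide to an alkyne. Two bonds form, N4-C1 and N5-C9. The drawn product holds a five-membered ring.

How high should the barrier be? The forecaster reasoned that the alkyne must bend and that the azide must give up some of its stabilisation. It judged that the fluoromethyl and vinyl groups would trim this cost only slightly. And what should the whole step release? The forecaster argued that a carbon-carbon pi bond and two weak pi interactions of the azide would give way to two new sigma bonds and a new ring. It expected an exothermic step with the vinyl group adding little either way.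

Now you need a convention: unless the sentence names something else, read every energy as electronic energy at ωB97M-V/def2-TZVP on geometries from B3LYP-D3(BJ)/def2-SVP in the gas phase and every barrier as measured from the separated molecules. The calculation finds a barrier that comes to 18.4 kcal/mol above the separated molecules, in electronic energy at ωB97M-V/def2-TZVP//B3LYP-D3(BJ)/def2-SVP in the gas phase. On the height of this climb, the blind forecast of 24.5 kcal/mol for the barrier in electronic energy above the separated molecules at ωB97M-V/def2-TZVP//B3LYP-D3(BJ)/def2-SVP in the gas phase came out 6.1 kcal/mol too high.

So what happens when you change the kind of energy? Include zero-point energy and you have a barrier that comes to 19.1 kcal/mol above the separated molecules, in electronic energy with zero-point energy at ωB97M-V/def2-TZVP//B3LYP-D3(BJ)/def2-SVP in the gas phase. Enthalpy brings a barrier that comes to 18.8 kcal/mol above the separated molecules, in enthalpy at ωB97M-V/def2-TZVP//B3LYP-D3(BJ)/def2-SVP in the gas phase. Free energy brings a barrier that comes to 30.2 kcal/mol above the separated molecules, in free energy (harmonic, 1 atm) at ωB97M-V/def2-TZVP//B3LYP-D3(BJ)/def2-SVP in the gas phase.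

What is the treatment of low modes after Grimme? Each vibration's entropy is placed between that of a harmonic oscillator and that of a free rotor, the softer the vibration the closer to the rotor, while zero-point energy and enthalpy stay harmonic. That treatment brings a barrier that comes to 31.2 kcal/mol above the separated molecules, in free energy (low modes after Grimme, 1 atm) at ωB97M-V/def2-TZVP//B3LYP-D3(BJ)/def2-SVP in the gas phase. Switch the standard state and you have a barrier that comes to 28.3 kcal/mol above the separated molecules, in free energy (harmonic, 1 M) at ωB97M-V/def2-TZVP//B3LYP-D3(BJ)/def2-SVP in the gas phase. The same switch with the Grimme treatment brings a barrier that comes to 29.3 kcal/mol above the separated molecules, in free energy (low modes after Grimme, 1 M) at ωB97M-V/def2-TZVP//B3LYP-D3(BJ)/def2-SVP in the gas phase.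

Next, keep the geometries and swap the level: with the saddle point and the minima on both sides kept as optimised at B3LYP-D3(BJ)/def2-SVP, the barrier in electronic energy above the separated molecules in the gas phase comes to 12.2 kcal/mol at B3LYP-D3(BJ)/def2-SVP, 18.5 kcal/mol at M06-2X/6-311+G(d,p), 16.5 kcal/mol at M06-2X/6-31G(d) and 18.4 kcal/mol at ωB97M-V/def2-TZVP. Set against B3LYP-D3(BJ)/def2-SVP, M06-2X/6-311+G(d,p)//B3LYP-D3(BJ)/def2-SVP raises the barrier, counted from the separated molecules, by 6.3 kcal/mol; both barriers are in electronic energy in the gas phase. Set against B3LYP-D3(BJ)/def2-SVP, M06-2X/6-31G(d)//B3LYP-D3(BJ)/def2-SVP raises the barrier, counted from the separated molecules, by 4.3 kcal/mol; both barriers are in electronic energy in the gas phase.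

Solvent shifts come last, and you can take them one at a time. The barrier, counted from the separated molecules, rises by 1.8 kcal/mol on the way from the gas phase into a conductor-like polarizable continuum model of acetonitrile, at B3LYP-D3(BJ)/def2-SVP, in electronic energy. In the second continuum treatment of that solvent, the barrier, counted from the separated molecules, moves by 0.5 kcal/mol on the way from the gas phase into the SMD (solvation model based on density) continuum model of acetonitrile, at B3LYP-D3(BJ)/def2-SVP, in electronic energy: the two values count as about the same. Now change the solvent: the barrier, counted from the separated molecules, rises by 1.1 kcal/mol on the way from the gas phase into a conductor-like polarizable continuum model of toluene, at B3LYP-D3(BJ)/def2-SVP, in electronic energy. Its second treatment completes the set: the barrier, counted from the separated molecules, moves by 0.4 kcal/mol on the way from the gas phase into the SMD (solvation model based on density) continuum model of toluene, at B3LYP-D3(BJ)/def2-SVP, in electronic energy: the two values count as about the same.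

And where does the step lead? The path ends with a reaction energy of -71.0 kcal/mol between the minima at the two ends of the path, in electronic energy at ωB97M-V/def2-TZVP//B3LYP-D3(BJ)/def2-SVP in the gas phase. The geometry's own level shows a reaction energy of -69.6 kcal/mol between the minima at the two ends of the path, in electronic energy at B3LYP-D3(BJ)/def2-SVP in the gas phase. The two sides show a reaction energy of -74.4 kcal/mol between the separate, relaxed molecules of the two sides, in electronic energy at ωB97M-V/def2-TZVP//B3LYP-D3(BJ)/def2-SVP in the gas phase. The blind forecast of -61.0 kcal/mol for the reaction energy in electronic energy between the separate, relaxed molecules of the two sides at ωB97M-V/def2-TZVP//B3LYP-D3(BJ)/def2-SVP in the gas phase came out 13.4 kcal/mol too high.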